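How high is the barrier of the step that joins `[CH2:5]=[CH:8]C` to `[NH2:6][C:7]1(NO)C[CH2:2]1`, and how far does that number differ from level to level?

The bonds change in a ring of six atoms at the saddle point: C2, C7, N6, H6, C5 and C8. Around this ring, C5-H6 and C8-C2 form, while N6-H6 and C2-C7 break. C7-N6 rises to a double bond, and C8-C5 drops to a single bond. The three-membered carbon ring of `[NH2:6][C:7]1(NO)C[CH2:2]1` opens, H6 passes from N6 to C5, and C2 becomes bonded to C8, which gives `[H]/N=C(\CCC(C)C)NO`.

The saddle point and the minima on both sides were optimised at B3LYP-D3(BJ)/def2-SVP, and every other level here is a single point on those geometries. How high is the barrier at the level of the optimisation, and what number does each single-point level give? Unless something else is named, an energy here is an electronic energy at B3LYP-D3(BJ)/def2-SVP in the gas phase, and a barrier is counted from the separated molecules. The calculation arrives at a barrier in electronic energy above the separated molecules at B3LYP-D3(BJ)/def2-SVP in the gas phase that comes to 43.6 kcal/mol.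

Next comes B3LYP/def2-SVP, which has the same basis set and no dispersion term. On those geometries the calculation yields a barrier in electronic energy above the separated molecules at B3LYP/def2-SVP//B3LYP-D3(BJ)/def2-SVP in the gas phase that comes to 51.7 kcal/mol. What does the dispersion term contribute? At B3LYP-D3(BJ)/def2-SVP, in electronic energy, the D3(BJ) dispersion term lowers the barrier, counted from the separated molecules, by 8.0 kcal/mol.

Which number belongs to M06-2X/def2-TZVP, where functional and basis set both differ? On the same geometries the computed answer is a barrier in electronic energy above the separated molecules at M06-2X/def2-TZVP//B3LYP-D3(BJ)/def2-SVP in the gas phase that comes to 56.2 kcal/mol. What shift separates that level from the level of the optimisation? Going from B3LYP-D3(BJ)/def2-SVP to M06-2X/def2-TZVP//B3LYP-D3(BJ)/def2-SVP, in electronic energy in the gas phase, raises the barrier, counted from the separated molecules, by 12.6 kcal/mol.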